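Student: Which bonds have to be made and broken in `C/[C:6](C1OCCO1)=[S+:7]\[O-:1].FC(F)(F)[C:8]#[CH:9]>>C[C@@:6]1(C2OCCO2)[S:7][O:1][CH:9]=[C:8]1C(F)(F)F`, and what sits at the reacting atoms?

Tutor: Two bonds have to be made, C6-C8 and O1-C9, and two drawn multiple bonds have to give way: the double bond C6-S7 drops to a single bond, and the triple bond C8-C9 becomes a double bond. As drawn, from left to right, this step is a 1,3-dipolar cycloaddition of a sulfine (a thiocarbonyl oxide) to an alkyne.

Start with the sulfine `C/[C:6](C1OCCO1)=[S+:7]\[O-:1]`. C6 is joined to S7 by the double bond, and S7 carries the formal positive charge. O1 is attached to S7 by a single bond and carries the formal negative charge. Besides S7, C6 bears two groups: a methyl group and a saturated ring of five atoms, two oxygens and three carbons, attached through the carbon that stands between those two oxygens. That ring is a cyclic acetal, and it is drawn the same on both sides of the arrow. The S7-O1 bond is also drawn as a single bond on both sides.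

The partner is `FC(F)(F)[C:8]#[CH:9]`, a terminal alkyne. C9 is the end that bears a hydrogen, and C8 bears the trifluoromethyl group. The pairing as drawn joins C6 to C8, the carbon with the trifluoromethyl group, and O1 to C9, the carbon with the hydrogen.

The product `C[C@@:6]1(C2OCCO2)[S:7][O:1][CH:9]=[C:8]1C(F)(F)F` has a new ring of five atoms: C6, S7, O1, C9 and C8. The formal charges are gone. C6 is now a saturated carbon with four different neighbours, namely the methyl group, the acetal ring, S7 and C8, and the drawing gives it a defined configuration.

Counted from the separated molecules: electronic energies, gas phase, geometries from B3LYP-D3(BJ)/def2-SVP throughout. This step's barrier reads 17.3 kcal/mol at B3LYP/def2-SVP and 8.7 kcal/mol at B3LYP-D3(BJ)/def2-SVP, a move by -8.6 kcal/mol. Over 511 steps of the class, computed alike, that change has a median of -8.9 kcal/mol; its middle eight tenths run from -10.6 kcal/mol to -6.8 kcal/mol: this step lies inside that span. A next step of this class computed alike: its barrier at B3LYP/def2-SVP plus the class's median, give or take 2.1 kcal/mol, is what to expect at B3LYP-D3(BJ)/def2-SVP: it held in eight of ten or more of these steps. This step's own sum, 8.4 kcal/mol, misses its barrier at B3LYP-D3(BJ)/def2-SVP by 0.3 kcal/mol: within the allowance. The def2-SVP basis is too small for the bonds of oxidised sulfur. With the geometries unchanged, a better level, ωB97M-V/def2-TZVP, gives this step a barrier of 19.8 kcal/mol.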